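The forecaster thought of one question on seeing these structures: what would it cost to make them react? The drawing: `S(c1cccc2[C@H](CCc21)NC[C:1]#[CH:7])CCc1ccc(C)cc1.c1(ccc(cc1)[N:5]=[N+:9]=[N-:3])OC>>[n:5]1(-c2ccc(cc2)OC)[cH:7][c:1](CN[C@H]2CCc3c2cccc3SCCc2ccc(cc2)C)[n:3][n:9]1`. The forecaster was shown the drawings, the changing bonds, the method and what was asked, and no number. The reaction is a cycloaddition of an azide to a terminal alkyne that gives the 1,4-triazole.

In the drawing, C7 is the terminal alkyne carbon with its hydrogen. C1 is the inner alkyne carbon, and it carries the methylene group bound to the amine nitrogen. The rest of the substrate hangs on that nitrogen: a fused ring system with a sulfur side chain that ends in a methyl-bearing benzene ring. N5 is the azide nitrogen on the methoxyphenyl ring, N9 is the middle one and N3 is the outer one. In the product, C7-N5 and C1-N3 are new bonds.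

The forecaster reasoned that the barrier would come mostly from distorting the partners. The linear azide should bend strongly, and the alkyne should bend away from straight. The forecaster judged that the aminomethyl group on the alkyne would have only a weak effect. The methoxyphenyl group on the azide was thought to do little for the reaction as well. The forecaster expected a barrier of the ordinary kind for simple azide and alkyne pairs. Contact between the aromatic rings and the azide partner should bring that figure down a little.

For the two forming bonds, the forecaster expected C1-N3 to be slightly the shorter at the transition state. The forecaster reasoned that N3 would be open to attack and would carry much of the azide's reactive density. It reasoned that N5 would have to rehybridise and would be conjugated with its ring. The forecaster concluded that C7-N5 would be the longer of the two.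

Barriers are counted from the separated molecules, as gas-phase electronic energy. Both geometries and energies were produced by OrbMol v2 (a neural network potential). The potential approximates ωB97M-V/def2-TZVPD. Energies and geometries both carry a correction from a small network taught on like steps at the potential's target DFT level.

The step faces a 13.6 kcal/mol barrier. The blind guess of 18.0 kcal/mol for the barrier proved 4.4 kcal/mol too high. The step as a whole comes with a reaction energy of -77.2 kcal/mol between the separated, relaxed molecules of both sides. A single initial conformer underlies the barrier.

Now back to the structures. The product has C7-N5 at 1.35 Å in the path's last minimum and C1-N3 at 1.36 Å at the product end of the path. GFN2-xTB gave both the charges and the Wiberg bond orders. The new bonds at the saddle point carry a bond order of 0.25 for C7-N5 at the saddle and a bond order of 0.27 for C1-N3. The alkyne and the azide chain there show a bond order of 2.57 for C7-C1, a bond order of 1.43 for N5-N9 and a bond order of 2.08 for N9-N3.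

That leaves the distances in the optimised saddle point, with the terminal carbon's bond taken up here: the structure has C7-N5 measuring 2.13 Å at the saddle point. The guess of 2.20 Å for C7-N5 turned out 0.07 Å too long. On the inner carbon's side, the structure has C1-N3 at 2.14 Å at the transition state. The guess of 2.08 Å for C1-N3 proved 0.06 Å too short.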